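`O=[C:1]1[CH2:5]/[C:2](=C/c2ncco2)[O:4]1`

The bonds that have to break are C5-C1 and O4-C2, in this drawing: `O=[C:1]1[CH2:5]/[C:2](=C/c2ncco2)[O:4]1>>O=[C:1]=[O:4].C(c1ncco1)=[C:2]=[CH2:5]`.

As drawn, from left to right, this step is a loss of carbon dioxide from a 4-alkylidene beta-lactone to an allene.

On the left stands one molecule, `O=[C:1]1[CH2:5]/[C:2](=C/c2ncco2)[O:4]1`. Its core is a four-membered lactone ring, and an exocyclic carbon-carbon double bond links that ring to an oxazole ring. C1 is the lactone's carbonyl carbon, and C5 is the ring methylene, with its two hydrogens. C2 is the ring carbon that carries the exocyclic double bond. The other end of that double bond holds one hydrogen and the oxazole, attached through the oxazole carbon that stands between its nitrogen and its oxygen. O4 is the ring oxygen.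

Breaking C5-C1 parts the methylene carbon from the carbonyl carbon, and breaking O4-C2 parts the ring oxygen from the alkene carbon. The right side holds two separate molecules. Carbon dioxide, `O=[C:1]=[O:4]`, is made up of C1, O4 and the carbonyl oxygen. The allene, `[CH2:5]=[C:2]=Cc1ncco1`, holds C2, C5 and the oxazole-bearing carbon.

No pair of atoms is newly joined on the product side. Instead, C1-O4 rises to a double bond and C5-C2 rises to a double bond. C2 is now the central allene carbon, with a double bond on each side, and C5 is a methylene end.

The geometries, the harmonic frequencies and the energies all come from one level, B3LYP-D3(BJ)/def2-SVP in the gas phase; both reaction energies are taken between the separate, relaxed molecules of the two sides, the reactant side's energy being taken off the product side's; throughout this class one molecule becomes two; 298.15 K, every species an ideal gas at 1 atm.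

For this step the calculation gives a reaction energy of 0.7 kcal/mol in electronic energy and of -13.4 kcal/mol in free energy: its correction is -14.1 kcal/mol.

One molecule ends as two, so vibration has turned into free motion: the entropy term alone comes to -11.9 kcal/mol; the rest of the correction, -2.2 kcal/mol, is zero-point energy and thermal enthalpy.

Over 8,144 computed steps of every class in which one molecule becomes two (up to 24 non-hydrogen atoms), -15.1 kcal/mol is the median correction, and from -17.1 kcal/mol to -13.3 kcal/mol lie four in five; so a step of no known class is estimated by its electronic reaction energy less 15.1 kcal/mol, with 2.0 kcal/mol as the margin. The margin is too narrow for some kinds of splitting, though, which take off about 18 kcal/mol.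

Counting this class alone, 60 steps give a median correction of -14.1 kcal/mol, four in five between -14.3 kcal/mol and -13.6 kcal/mol; the step told here stands inside that range.

On a further step of the class the estimate of the reaction energy in free energy is its electronic reaction energy less 14.1 kcal/mol, give or take 0.5 kcal/mol (how far that range reaches from its median); a margin here is on the correction alone, not on the reaction energy's own accuracy.

The coarser rule, worked on this step, gives -14.4 kcal/mol where the calculation has -13.4 kcal/mol: 1.0 kcal/mol apart, inside the coarser rule's margin of 2.0 kcal/mol.

With the class's median, 0.7 kcal/mol less 14.1 kcal/mol, the estimate for this step, -13.4 kcal/mol, meets the computed value to the tenth; of the two the class's rule lands nearer.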